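The forecaster thought first of a carbene insertion into a carbon-hydrogen bond read backwards. What do the drawn structures show? The reactant `COC[C@@H:4]1[O:3][CH2:8]1` is an epoxide whose ring holds C4, O3 and C8, and C4 carries H4 and a methoxymethyl group. In the product `COC[C-:4]=[O+:3][CH3:8]` the ring is gone. C4-C8 breaks, C4-H4 breaks, and C8-H4 forms, so C8 ends as a methyl group on O3 while C4 is left with two neighbours. The three reacting atoms C4, C8 and H4 make a ring of three at the transition state.

How high would the climb be? The forecaster reasoned that the insertion itself should cost almost nothing. It reasoned that the forward barrier should therefore be governed by the cost of turning a fully bonded ring into a divalent carbon species. The forecaster judged that cost heavy, since two bonds would be given up for one new bond to hydrogen and some partial double-bond character between C4 and O3. The side-chain ether oxygen was expected to change the count only weakly.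

Where would the transition state lie? The forecaster concluded that it should look like the carbene product. From that it inferred that H4 should already sit near C8, and that C4-H4 should be stretched well beyond its usual length.

What has to be known to test this? The geometry comes before anything else. At the start the calculation gives a C4-H4 distance of 1.10 Å at the reactant end of the path and a C4-C8 distance of 1.47 Å. At the saddle point it gives C8-H4 at 1.23 Å and C4-H4 at 1.44 Å and C4-C8 at 1.84 Å at the transition state. For reference, the finished methyl group shows a C8-H4 distance of 1.10 Å at the product end of the path.

How much bonding remains at these distances? A convention is needed for that: bond orders are Wiberg bond orders in the IAO basis and charges are IAO charges. On that footing the calculation gives a bond order of 0.56 for C8-H4 at the transition state and a bond order of 0.33 for C4-H4, and for the ring bond a bond order of 0.46 for C4-C8. As an overall figure, the three forming and breaking bonds have made 60% of their change in bond order on average. Does anything wait between the two ends? According to the calculation, the path has a single stage.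

Does charge pile up on the migrating hydrogen? The calculation gives H4 with a charge of 0.13 e at the reactant end of the path and then H4 with a charge of 0.19 e at the transition state.

Now the energies, and again a convention is due: unless something else is named, an energy here is an electronic energy at B3LYP-D3(BJ)/def2-SVP in the gas phase, and a barrier is counted from the minimum at the reactant end of the path. The calculation gives a barrier of 79.0 kcal/mol in electronic energy above the minimum at the reactant end of the path at B3LYP-D3(BJ)/def2-SVP in the gas phase. For the whole step it gives a reaction energy of 45.5 kcal/mol in electronic energy between the minima at the two ends of the path at B3LYP-D3(BJ)/def2-SVP in the gas phase.

That leaves the guesses, taken one at a time. On the insertion itself, the guess that it would cost almost nothing came out too low at this level, since the saddle point lies well above the carbene. On the height of the climb, the blind forecast of 62.0 kcal/mol for the barrier in electronic energy above the minimum at the reactant end of the path at B3LYP-D3(BJ)/def2-SVP in the gas phase came out 17.0 kcal/mol too low. On where the saddle point lies, the blind forecast that the transition state would be late holds: the transition state is late. On the new bond to hydrogen, the blind forecast of 1.25 Å for C8-H4 at the transition state came out 0.02 Å too long, which counts as a hit. On the bond that H4 leaves, the forecast of 1.45 Å for C4-H4 came out 0.01 Å too long, which counts as a hit.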